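The bonds to be made and broken carry their atom labels in the reaction as drawn: `C/[CH:5]=[CH:6]/CO.Fc1c(F)c(F)c([C:1](=[O:4])[O:9][OH:8])c(F)c1F>>C[C@H:5]1[C@H:6](CO)[O:8]1.Fc1c(F)c(F)c([C:1]([OH:4])=[O:9])c(F)c1F`. The step drawn here, read from left to right, is an epoxidation of an alkene by a peracid (the Prilezhaev reaction). Three bonds have to be made, C5-O8, C6-O8 and H8-O4, and two have to be broken, O8-H8 and O8-O9. The alkene partner is a four-carbon allylic alcohol, and C5 and C6 are the two carbons of its double bond, drawn trans. Each of them bears one hydrogen; C5 also carries a methyl group, and C6 a hydroxymethyl group, whose oxygen stands two bonds away from C6 and has no label. The other partner is a peracid. Its carbonyl carbon C1 stands on a benzene ring with five fluorine atoms, one on each of the remaining ring positions. C1 is double-bonded to O4 and single-bonded to O9, O9 is joined to O8, and O8 bears H8, the one hydrogen of the peroxy group. Three further bonds change their order as drawn: C5-C6 drops to a single bond, C1-O4 drops to a single bond, and O9-C1 rises to a double bond. New in the epoxide is the three-membered ring in which O8 bridges C5 and C6. New in the second product is the carboxylic acid group, with O9 as its carbonyl oxygen and the former H8 on O4. The fluorinated ring and the hydroxyl group stand unchanged on both sides of the drawn reaction. Barriers from the complex of the two partners, in electronic energy, in the gas phase, on geometries optimised at B3LYP-D3(BJ)/def2-SVP. The two molecules first bind to a complex that lies 11.2 kcal/mol below them at B3LYP-D3(BJ)/def2-SVP; from the separated molecules the saddle point stands at 1.8 kcal/mol: the barriers here count from the complex, where the climb starts. Keep basis-set superposition in mind: with a double-zeta basis, partners that sit close use each other's basis functions, so the complex and the saddle point both come out a few kcal/mol too low relative to the separated molecules. This step's barrier is 13.0 kcal/mol at B3LYP-D3(BJ)/def2-SVP and 12.3 kcal/mol at B3LYP-D3(BJ)/def2-TZVP: it moves by -0.7 kcal/mol. Of its class 176 steps are computed alike: for them that move has a median of -1.3 kcal/mol, and eight of ten lie between -2.6 kcal/mol and -0.6 kcal/mol: this step lies inside that span. Add the class's median to a barrier at B3LYP-D3(BJ)/def2-SVP: in eight of ten or more of these steps the sum lay within 1.3 kcal/mol of the barrier at B3LYP-D3(BJ)/def2-TZVP; on a next step of the class allow for as much. For this step the sum is 11.7 kcal/mol and the barrier at B3LYP-D3(BJ)/def2-TZVP 12.3 kcal/mol: 0.6 kcal/mol apart, within the allowance; with nothing added the two barriers lie 0.7 kcal/mol apart; this step is itself among the 176 steps counted.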